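`COc1ccccc1[Si:7](C)(C)[CH2:5][C:1]#[N:3]`

The silicon atom Si7 carries two methyl groups and a benzene ring whose methoxy group stands ortho to the silicon. The remaining bond of Si7 goes to the methylene carbon C5, and C5 bears the cyano group, in which C1 is triple-bonded to N3. The reaction as drawn is `COc1ccccc1[Si:7](C)(C)[CH2:5][C:1]#[N:3]>>COc1ccccc1[Si:7](C)(C)[N:3]=[C:1]=[CH2:5]`. As drawn, from left to right, this step is a 1,3 shift of silicon from carbon to nitrogen in alpha-silyl nitriles. Read from the two ends, Si7-C5 breaks and Si7-N3 forms in the same step. In the product, C5-C1 and C1-N3 are both drawn as double bonds, and the silicon stands on N3, at the far end of the chain from its old position.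

How high is the saddle point between these two ends? How far does that number move when the kind of energy changes, and how far when the level of theory changes? For the numbers that come next, here the level is ωB97M-V/def2-TZVP//B3LYP-D3(BJ)/def2-SVP in the gas phase, energies are told in electronic energy and a barrier is measured from the reactant at its lowest located minimum, save where something else is named. The bare electronic energy comes first: the calculation assigns this step a barrier of 55.0 kcal/mol in electronic energy above the reactant at its lowest located minimum at ωB97M-V/def2-TZVP//B3LYP-D3(BJ)/def2-SVP in the gas phase.

The other kinds of energy are taken on the same saddle point and the same minima. Zero-point energy is the vibrational energy that a molecule keeps even in the lowest state of all its modes. With that term included, the step shows a barrier of 53.5 kcal/mol in electronic energy with zero-point energy above the reactant at its lowest located minimum at ωB97M-V/def2-TZVP//B3LYP-D3(BJ)/def2-SVP in the gas phase. Enthalpy comes next, with a barrier of 53.3 kcal/mol in enthalpy above the reactant at its lowest located minimum at ωB97M-V/def2-TZVP//B3LYP-D3(BJ)/def2-SVP in the gas phase. The step then has a barrier of 53.6 kcal/mol in free energy (harmonic, 1 atm) above the reactant at its lowest located minimum at ωB97M-V/def2-TZVP//B3LYP-D3(BJ)/def2-SVP in the gas phase. Treating the low modes differently yields a barrier of 53.8 kcal/mol in free energy (low modes after Grimme, 1 atm) above the reactant at its lowest located minimum at ωB97M-V/def2-TZVP//B3LYP-D3(BJ)/def2-SVP in the gas phase. The standard state is the last term to change, and the calculation arrives at a barrier of 53.6 kcal/mol in free energy (harmonic, 1 M) above the reactant at its lowest located minimum at ωB97M-V/def2-TZVP//B3LYP-D3(BJ)/def2-SVP in the gas phase. Its counterpart for the other treatment of the low modes is a barrier of 53.8 kcal/mol in free energy (low modes after Grimme, 1 M) above the reactant at its lowest located minimum at ωB97M-V/def2-TZVP//B3LYP-D3(BJ)/def2-SVP in the gas phase.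

The same sequence can also be followed at the level that supplied the geometries. There, the barrier, counted from the reactant at its lowest located minimum, falls by 1.5 kcal/mol when electronic energy with zero-point energy takes the place of electronic energy at B3LYP-D3(BJ)/def2-SVP in the gas phase. In the same way, the barrier, counted from the reactant at its lowest located minimum, falls by 1.7 kcal/mol when enthalpy takes the place of electronic energy at B3LYP-D3(BJ)/def2-SVP in the gas phase. The barrier, counted from the reactant at its lowest located minimum, falls by 1.4 kcal/mol when free energy (harmonic, 1 M) takes the place of electronic energy at B3LYP-D3(BJ)/def2-SVP in the gas phase. The barrier, counted from the reactant at its lowest located minimum, falls by 1.2 kcal/mol when free energy (low modes after Grimme, 1 M) takes the place of electronic energy at B3LYP-D3(BJ)/def2-SVP in the gas phase.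

What does each level give for this saddle point? The barrier in electronic energy above the reactant at its lowest located minimum in the gas phase, always with the saddle point and the minima on both sides as optimised at B3LYP-D3(BJ)/def2-SVP, comes to 57.6 kcal/mol at B3LYP-D3(BJ)/def2-SVP, 56.9 kcal/mol at M06-2X/6-31G(d), 57.1 kcal/mol at ωB97X-D/def2-TZVP and 55.0 kcal/mol at ωB97M-V/def2-TZVP. With B3LYP-D3(BJ)/def2-SVP as the reference, M06-2X/6-31G(d)//B3LYP-D3(BJ)/def2-SVP moves the barrier, counted from the reactant at its lowest located minimum, by no more than 0.7 kcal/mol, in electronic energy in the gas phase: the two values count as about the same. Likewise, with B3LYP-D3(BJ)/def2-SVP as the reference, ωB97X-D/def2-TZVP//B3LYP-D3(BJ)/def2-SVP moves the barrier, counted from the reactant at its lowest located minimum, by no more than 0.5 kcal/mol, in electronic energy in the gas phase: the two values count as about the same.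

What remains is where the step leads, from the nitrile to the product with silicon on N3. The path ends with a reaction energy that comes to 6.8 kcal/mol in electronic energy between the minima at the two ends of the path at B3LYP-D3(BJ)/def2-SVP in the gas phase. The step carries a reaction energy that comes to 8.5 kcal/mol in electronic energy between the minima at the two ends of the path at ωB97M-V/def2-TZVP//B3LYP-D3(BJ)/def2-SVP in the gas phase.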